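What does the transition state of `C[N:2](C)CC1CCC1.N#C[CH2:3][Br:7]>>C[N+:2](C)(CC1CCC1)[CH2:3]C#N.[Br-:7]` look like, and how close can somebody come who has only the structures to go on?

Seeing these structures, the forecaster thought that N2 would attack C3 and drive the bromide out. Let us take that thought slowly, and begin with what is drawn. The step drawn here, read from left to right, is a Menshutkin reaction (an amine with an alkyl halide). Partner A is `C[N:2](C)CC1CCC1`, which bears N2, and partner B is `N#C[CH2:3][Br:7]`, which bears C3 and Br7. N2 carries two methyl groups and a cyclobutylmethyl group. C3 is a methylene carbon that carries the cyano group and Br7. Two bonds change: N2-C3 forms and C3-Br7 breaks, and the bromine leaves as bromide.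

Now back to the forecaster. The forecaster judged the nitrogen to be electron-rich. It reasoned that the cyano group would activate C3 and that bromide would be a good leaving group. It argued that a polar medium should help the charge separation along the path, since the product is an ion pair. The forecaster inferred a figure for the barrier from these points. On the geometry the forecaster reasoned that the neutral amine would have to come close before bonding grew strong. It assumed that the cyano group would ease the demand for tight engagement of the nitrogen. It expected C3-Br7 to be clearly stretched and N2-C3 to be partly formed at the saddle point. It guessed a length for each of the two bonds. The forecaster pictured the two bonds in balance and concluded that the transition state would be central.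

Now we can open the calculation and take these items one at a time. The path has a single stage, and its saddle point carries a single imaginary frequency of 419i cm-1. Of the stretching of the two forming and breaking bonds in the imaginary mode, N2-C3 makes up 55%.

Begin at the bromine end of the reacting atoms. There the path opens with C3-Br7 measuring 1.99 Å at the reactant end of the path, and then comes C3-Br7 measuring 2.38 Å at the transition state. The forecast of 2.45 Å for C3-Br7 came out 0.07 Å too long, which counts as a hit.

Now turn to the nitrogen. The entering side has N2-C3 measuring 1.51 Å at the product end of the path and N2-C3 measuring 2.27 Å at the transition state. The forecast of 2.10 Å for N2-C3 came out 0.17 Å too short. The three reacting atoms meet with an angle N2-C3-Br7 of 171° at the transition state.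

How far have the bonds come at that point? Lengths alone leave this open, and we need a measure of bonding. Here charges are IAO charges and bond orders are Wiberg bond orders in the IAO basis, at B3LYP-D3(BJ)/ma-def2-SVP (with p functions on hydrogen). The calculation has a bond order of 0.29 for N2-C3 at the transition state and a bond order of 0.53 for C3-Br7. Measured along the whole change, N2-C3 has covered 29% of the way to its product bond order, and C3-Br7 has covered 44% of the way to its product bond order. On average the two forming and breaking bonds stand at 36% of their change in bond order, with a synchronicity of 0.80 at the transition state. The blind forecast that the transition state would be central does not hold: the transition state is early.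

What remains is the height of the step, and for that we need energies. The level is ωB97M-V/def2-TZVP//B3LYP-D3(BJ)/ma-def2-SVP (with p functions on hydrogen) in a conductor-like polarizable continuum model of acetonitrile and the energies are given in enthalpy, unless something else is named; a barrier is counted from the complex of the two partners; the geometries were optimised in that medium too. The orbitals of the two partners come next. The gap from the HOMO of partner B to the LUMO of partner A at B3LYP-D3(BJ)/ma-def2-SVP (with p functions on hydrogen), 8.5 eV, is larger than the gap from the HOMO of partner A to the LUMO of partner B at B3LYP-D3(BJ)/ma-def2-SVP (with p functions on hydrogen), 3.9 eV. Reaching the saddle point geometry costs each partner energy. The electronic distortion energy of partner B at B3LYP-D3(BJ)/ma-def2-SVP (with p functions on hydrogen) in a conductor-like polarizable continuum model of acetonitrile, 17.8 kcal/mol, is larger than that of partner A, 1.0 kcal/mol. Against that stands an electronic interaction energy of -17.1 kcal/mol between the two distorted partners at the transition state at B3LYP-D3(BJ)/ma-def2-SVP (with p functions on hydrogen) in a conductor-like polarizable continuum model of acetonitrile. Over the full path the step has a reaction energy of -23.4 kcal/mol in enthalpy between the minima at the two ends of the path at ωB97M-V/def2-TZVP//B3LYP-D3(BJ)/ma-def2-SVP (with p functions on hydrogen) in a conductor-like polarizable continuum model of acetonitrile. The climb to the saddle point comes to a barrier of 13.2 kcal/mol in enthalpy above the complex of the two partners at ωB97M-V/def2-TZVP//B3LYP-D3(BJ)/ma-def2-SVP (with p functions on hydrogen) in a conductor-like polarizable continuum model of acetonitrile. The blind forecast of 17.0 kcal/mol for the barrier in enthalpy above the complex of the two partners at ωB97M-V/def2-TZVP//B3LYP-D3(BJ)/ma-def2-SVP (with p functions on hydrogen) in a conductor-like polarizable continuum model of acetonitrile came out 3.8 kcal/mol too high.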